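In `C[C:9](=O)[C:8](C)(C)/[C:7](N)=[N:3]/O>>C[C:9](=O)[N:3](O)[C:7](N)=[C:8](C)C`, the bond to be made is C9-N3 and the bond to be broken is C8-C9. The bonds that change in this step: a carbon-nitrogen bond forms, a carbon-carbon bond breaks, a carbon-carbon single bond becomes a double bond and a carbon-nitrogen double bond becomes a single bond; the members of its class, steps that start from one molecule, drawn from a public data set and recomputed here, share this pattern. Membership goes by the changing bonds and by which of them share an atom, not by what else the molecule bears; the largest member has 10 non-hydrogen atoms.

What does the reactant look like around these atoms? It is a single open chain, and the four reacting atoms stand in a row: C9, C8, C7, N3. C9 is a ketone carbon, bearing a methyl group and a doubly bonded oxygen. C8 bears two methyl groups besides its bonds to C9 and C7, and it carries no hydrogen. C7 bears an amino group and is doubly bonded to N3. N3 bears a hydroxyl group.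

Which atom changes its partner? C9 does, and with it the whole acetyl group, made up of C9, its methyl group and its oxygen: on the reactant side the acetyl group sits on C8, on the product side on N3.

What happens to the bonds in between? C8-C7 rises to a double bond, and C7-N3 drops to a single bond.

What shape do the reacting atoms take at the saddle point? There, C9, C8, C7 and N3 form a ring of four atoms.

What is new in the product? It is an open chain with a carbon-carbon double bond between C7 and C8, and with N3 bonded to the acetyl carbon C9, to its hydroxyl group and to C7. C8 now bears its two methyl groups and that double bond.

In this class one molecule passes through the saddle point; its barriers here are measured from the minimum at the reactant end of the path, at B3LYP-D3(BJ)/def2-SVP, gas phase, on that level's own geometries and harmonic frequencies. Vibrations keep half a quantum each even at absolute zero: the zero-point energy; its change on the way to the saddle point goes into the barrier. In electronic energy the barrier is 42.1 kcal/mol, with zero-point energy 40.2 kcal/mol: this step's correction comes to -1.9 kcal/mol. 281 steps of the class are counted: their median correction is -2.1 kcal/mol, and four of five run from -3.2 kcal/mol to -1.4 kcal/mol; this step's correction lies inside that range. An estimate for a further step of the class: its electronic barrier with 2.1 kcal/mol taken off, give or take 1.1 kcal/mol; at least four counted steps in five bear that out. Here: 42.1 kcal/mol less 2.1 kcal/mol leaves 40.0 kcal/mol, against 40.2 kcal/mol computed: 0.2 kcal/mol apart, inside the margin.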